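In `c1cc([C:13]2=[CH:12][CH2:3][CH2:8][CH:6]=[CH:5]2)ccn1.Cl[C:2]#[CH:4]>>c1cc(-[c:13]2[cH:5][cH:6][cH:8][cH:3][cH:12]2)ccn1.Cl[CH:2]=[CH2:4]`, a pyridine ring stands on C13 of the six-membered carbon ring, and a chlorine stands on C2 of the alkyne. C12 lies between C13 and C3, so the pyridine ring is attached two bonds away from the nearer of the two ring carbons that lose a hydrogen. H3 stands on C3, H8 stands on C8, and C3 is bonded to C8. C4 carries one hydrogen.

What does the step do to these atoms? The step drawn here, read from left to right, is a transfer of two hydrogens from a cyclohexadiene to an alkyne, drawn as one step. Two bonds break, H3-C3 and C8-H8, and two form, H3-C4 and H8-C2. H3 ends up on the alkyne carbon that already bears a hydrogen, H8 on the carbon that bears the chlorine. As drawn, the carbon ring of the product `c1ccc(-c2ccncc2)cc1` is a benzene ring, and the alkyne has become the alkene `C=CCl`.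

Where do the structures come from? The saddle point and the minima on both sides were optimised at B3LYP-D3(BJ)/def2-SVP, and every other level here is a single point on those geometries. How high is the barrier, what separates the two sides in energy, and how far do these numbers differ from level to level? What follows is electronic energy at B3LYP-D3(BJ)/def2-SVP in the gas phase, with each barrier counted from the separated molecules, wherever nothing else is named.

What does the level of the optimisation give? For this saddle point the calculation finds a barrier that comes to 21.7 kcal/mol in electronic energy above the separated molecules at B3LYP-D3(BJ)/def2-SVP in the gas phase. Between the two sides it places a reaction energy that comes to -61.2 kcal/mol in electronic energy between the separate, relaxed molecules of the two sides at B3LYP-D3(BJ)/def2-SVP in the gas phase.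

What happens when the basis set is exchanged? The single point at the second level yields a barrier that comes to 23.1 kcal/mol in electronic energy above the separated molecules at B3LYP-D3(BJ)/6-31G(d)//B3LYP-D3(BJ)/def2-SVP in the gas phase. Going from B3LYP-D3(BJ)/def2-SVP to B3LYP-D3(BJ)/6-31G(d)//B3LYP-D3(BJ)/def2-SVP, in electronic energy in the gas phase, raises the barrier, counted from the separated molecules, by 1.4 kcal/mol. For the two sides, this calculation has a reaction energy that comes to -63.3 kcal/mol in electronic energy between the separate, relaxed molecules of the two sides at B3LYP-D3(BJ)/6-31G(d)//B3LYP-D3(BJ)/def2-SVP in the gas phase.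

And when the basis set stays def2-SVP and the functional is exchanged? The third level yields a barrier that comes to 19.5 kcal/mol in electronic energy above the separated molecules at PBE0-D3(BJ)/def2-SVP//B3LYP-D3(BJ)/def2-SVP in the gas phase. Going from B3LYP-D3(BJ)/def2-SVP to PBE0-D3(BJ)/def2-SVP//B3LYP-D3(BJ)/def2-SVP, in electronic energy in the gas phase, lowers the barrier, counted from the separated molecules, by 2.2 kcal/mol. For the two sides, the computed value is a reaction energy that comes to -61.0 kcal/mol in electronic energy between the separate, relaxed molecules of the two sides at PBE0-D3(BJ)/def2-SVP//B3LYP-D3(BJ)/def2-SVP in the gas phase. Outside that comparison, ωB97M-V/def2-TZVP, which benchmarks usually find more accurate, gives this step a barrier of 32.6 kcal/mol and a reaction energy of -57.2 kcal/mol on the same geometries.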